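The forecaster could see the structures and the bonds that change. It could see no number from the calculation. I start where it started, with the step as drawn: `c1(cc[c:3](N2CCN(CC2)C(CCCc2c[nH]nc2)=O)[cH:4][cH:5]1)C(F)(F)F.[CH3:2]>>[CH3:2][C@H:4]1[C:3](N2CCN(CC2)C(CCCc2cn[nH]c2)=O)C=CC(=[CH:5]1)C(F)(F)F`

The change drawn is an attack of a small carbon radical on a carbon of a six-membered aromatic ring.

I read the structures. C3 carries a piperazine nitrogen. C4 is the ring carbon between C3 and C5. C2 is the carbon of the methyl radical. The new bond is C4-C2. In the product C4 is tetrahedral, and C3-C4 and C4-C5 are drawn as single bonds. The amide chain and the five-membered ring with two nitrogens are drawn unchanged.

Now the forecast, step by step. The forecaster reasoned that the adduct would lose its aromatic stabilisation. It expected the new spin to spread onto C3 and C5. The forecaster thought the nitrogen lone pair could stabilise spin on C3. The forecaster judged that the trifluoromethyl group would exert a mild inductive effect. The amino substituent was thought to offset it in the polar sense. The forecaster concluded that the electronic barrier should be close to that for methyl addition to a plain benzene ring. It reasoned that the association of separated species at standard pressure would add an entropy cost to the free energy. Low-frequency modes in the transition state were expected to offset part of that cost. The forecaster expected a moderately exothermic addition, and it inferred an early but not very early transition state. It concluded that C4-C2 should remain long there.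

I turn to the calculation. For the energies, gas-phase free energy (1 atm, 298 K, Grimme's treatment of low modes) is meant, measured from the isolated molecules.

The source of both energies and geometries is the neural network potential OrbMol v2.

How high is the step? I find a barrier of 18.5 kcal/mol. A single starting conformer lies behind the barrier.

The blind forecast of 17.8 kcal/mol for the barrier proved 0.7 kcal/mol too low.

I note the energy of the whole step next. It comes to a -4.4 kcal/mol reaction energy, between the separate, relaxed molecules of the two sides.

Now the geometry around C4. I read C3-C4 at 1.40 Å in the path's first minimum and C4-C5 at 1.38 Å at the reactant end of the path. I then take C3-C4 at 1.43 Å at the saddle and C4-C5 at 1.41 Å at the saddle point. I set beside them C3-C4 at 1.51 Å at the end of the path, C4-C5 at 1.50 Å at the path's product end and C4-C2 at 1.54 Å at the end of the path.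

One distance remains, the new bond at the transition state. I find C4-C2 at 2.17 Å at the transition state.

The forecast of 2.27 Å for C4-C2 lay 0.10 Å too long. The potential was built to copy ωB97M-V in def2-TZVPD. The energy of the separated reactants was raised by four tenths of a kcal/mol, to match DFT on steps of this kind.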